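The cyclobutyl member: `C[N+:4](C)([C@@H:2](C1CCC1)[CH:8]=[CH2:9])[O-:1]>>C[N:4](C)[O:1][CH2:9]/[CH:8]=[CH:2]\C1CCC1`. The dimethoxymethyl member: `COC(OC)[C@H:2]([CH:8]=[CH2:9])[N+:4](C)(C)[O-:1]>>COC(OC)/[CH:2]=[CH:8]\[CH2:9][O:1][N:4](C)C`. As drawn, from left to right, either reaction is a [2,3]-Meisenheimer rearrangement of an allylic amine oxide.

The single change between the two structures is the group on C2: a cyclobutyl group in the cyclobutyl member, a dimethoxymethyl group in the dimethoxymethyl member. The cyclobutyl group is a saturated ring of four carbon atoms. The dimethoxymethyl group is one carbon atom bearing two methoxy groups and a hydrogen. In each reactant, N4 has a positive formal charge and carries two methyl groups, C2 and the negatively charged oxygen O1. C2 also bears a vinyl unit, with C8 attached to it and C9 as the terminal methylene carbon. In both reactions C9-O1 forms and C2-N4 breaks, while C9-C8 drops to a single bond and C8-C2 rises to a double bond. The changed group sits directly on C2, an atom that loses a bond. Each product is a neutral hydroxylamine ether: N4 retains its two methyl groups and stays bonded to O1, O1 is bonded to the methylene carbon C9, and the double bond between C8 and C2, drawn cis, carries the changed group on C2.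

Two barriers that lie 1.0 kcal/mol or less apart count as too close to call; the level and the medium stay the same throughout: B3LYP-D3(BJ)/def2-SVP, in the gas phase; the zero of both barriers is the reactant at its lowest located minimum; both kinds of energy are computed on one set of geometries, optimised at B3LYP-D3(BJ)/def2-SVP, with the harmonic frequencies from there; zero-point-corrected means that the zero-point energy of the harmonic vibrations is added to the electronic energy. For the cyclobutyl member the barrier in electronic energy is 14.1 kcal/mol, for the dimethoxymethyl member it is 15.8 kcal/mol; between the two lies a gap of 1.7 kcal/mol, the cyclobutyl member being the lower. The cyclobutyl member comes to a barrier of 12.7 kcal/mol in the zero-point-corrected energy, the dimethoxymethyl member to one of 14.4 kcal/mol; the cyclobutyl member's is the lower by 1.7 kcal/mol. Going from electronic energy to the zero-point-corrected energy, the barrier of the cyclobutyl member moves by -1.4 kcal/mol, that of the dimethoxymethyl member by -1.4 kcal/mol: taken as the dimethoxymethyl member's barrier less the cyclobutyl member's, the gap is +1.7 kcal/mol before the change and after, the same to the tenth. Across 128 counted pairs of 81 reactions in this class, by size, the median move is 1.6 kcal/mol for a barrier and 0.1 kcal/mol for a gap, and eight gaps of ten move by 0.3 kcal/mol or less; 64 of the pairs have a gap that is called in electronic energy: in the zero-point-corrected energy the order is kept in 62 of these, turned round in none and too close to call in 2; this pair is one of those counted. Where a further pair of the class comes in, the gap in the zero-point-corrected energy is estimated as the gap in electronic energy, plus or minus 0.3 kcal/mol in eight cases of ten; against a gap's 0.1 kcal/mol, a barrier's own median move is 1.6 kcal/mol: twice as much or more; the 0.3 kcal/mol comes from the spread of the gaps' moves and says nothing of the error of the harmonic treatment. The gap of this pair moves by 0.0 kcal/mol, which lies within the 0.3 kcal/mol that covers eight cases of ten; the order of the two holds, with the cyclobutyl member the lower in electronic energy as in the zero-point-corrected energy.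

How often such an estimate holds was counted on some computed cases of the class; for further cases it may hold less often.

Outside that comparison, on the same geometries, the more reliable ωB97M-V/def2-TZVP gives electronic barriers of 25.4 kcal/mol for the cyclobutyl member and 26.9 kcal/mol for the dimethoxymethyl member.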